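The forecaster thought first about a single drawing. It shows `C[C@:1]12[N:10]=[N:5][C@H:2]([N:4]=[N:6]1)[C:7](C)=[C:8]2CO>>C[c:1]1[n:10][n:5][cH:2][c:7](C)[c:8]1CO.[N:4]#[N:6]`. As drawn, from left to right, this step is a retro-Diels-Alder loss of dinitrogen from the bicyclic adduct of an azine and an alkyne.

What can be read off that drawing? Two bridgehead carbons, C1 and C2, are joined by three bridges of two atoms each: N5-N10, N6-N4 and C8-C7, each drawn as a double bond. C1 carries a methyl group and C2 carries a hydrogen. On the carbon bridge, C7 bears a methyl group and C8 a hydroxymethyl group. As drawn, C1-N6 and N4-C2 break, and the bridge N6-N4 leaves as `N#N`, with a triple bond between its two nitrogen atoms. The organic product, `Cc1cnnc(C)c1CO`, is a single six-membered ring.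

The forecaster reasoned that the driving force was enormous. It reasoned that the two carbon-nitrogen bonds beside the leaving bridge were weak. It also judged that the product side gained a very stable diatomic and an aromatic ring. A step this strongly favoured should have an early transition state. That structure should still look much like the reactant, with the two breaking bonds only modestly stretched. The forecaster concluded that the barrier should be low. The two bridgeheads were expected to differ slightly. The methyl group should give C1 a little extra ability to carry positive character, and C2 should have less of it with only a hydrogen. C1-N6 should therefore be the longer of the two bonds at the transition state, with N4-C2 trailing slightly.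

What has to be known first is the energy of the step, and that needs a convention. Barriers are counted from the reactant at its lowest located minimum; unless something else is named they are given in free energy (harmonic, 1 atm), in the gas phase, at B3LYP-D3(BJ)/def2-TZVP//B3LYP-D3(BJ)/def2-SVP. For the two ends of the step, the calculation gives a -75.1 kcal/mol reaction energy in free energy (harmonic, 1 atm) between the separate, relaxed molecules of the two sides at B3LYP-D3(BJ)/def2-TZVP//B3LYP-D3(BJ)/def2-SVP in the gas phase. How high is the pass between them? The climb to the saddle point comes to a barrier of 1.1 kcal/mol in free energy (harmonic, 1 atm) above the reactant at its lowest located minimum at B3LYP-D3(BJ)/def2-TZVP//B3LYP-D3(BJ)/def2-SVP in the gas phase. The blind forecast of 20.0 kcal/mol for the barrier in free energy (harmonic, 1 atm) above the reactant at its lowest located minimum at B3LYP-D3(BJ)/def2-TZVP//B3LYP-D3(BJ)/def2-SVP in the gas phase was 18.9 kcal/mol too high.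

An energy leaves the geometry open, so the next question is where the two breaking bonds stand at that saddle point. Take the bridgehead with the methyl group. The path opens with C1-N6 at 1.52 Å at the reactant end of the path and reaches C1-N6 at 1.70 Å at the transition state. The forecast of 2.05 Å for C1-N6 was 0.35 Å too long. The bridgehead with the hydrogen needs the same pair of numbers. Here the optimised structures have N4-C2 at 1.51 Å at the reactant end of the path and N4-C2 at 1.68 Å at the transition state. The forecast of 1.98 Å for N4-C2 was 0.30 Å too long.

A length is one measure and bonding is another, and a sceptic wants both. Bond orders are Wiberg bond orders in the IAO basis and charges are IAO charges, at B3LYP-D3(BJ)/def2-SVP. How much of the two bonds remains at the saddle point? On that count, the bond order of C1-N6 at the transition state, 0.69, and that of N4-C2, 0.72, are about the same. What share of the whole change does this represent? C1-N6 stands at 24% of its change in bond order at the transition state, and N4-C2 stands at 23% of its change in bond order. At the transition state, C1-N6 and N4-C2 are about equally far along.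

What of the bonds that are drawn neither made nor broken? The leaving bridge shows a bond order of 2.20 for N6-N4 at the transition state. The two remaining double bonds of the cage stand with a bond order of 1.82 for N5-N10 and a bond order of 1.66 for C8-C7. At C1 the ring bonds show a bond order of 1.03 for C1-N10 and a bond order of 1.06 for C1-C8. Around C2 stand a bond order of 1.05 for C2-N5 and a bond order of 1.07 for C2-C7.

Does the change come in separate parts along the path? Along the path the bonds change in one stage, and along the path C1-N6 and N4-C2 change together. One thing remains to ask: where on the path does the saddle point lie? On average the two breaking bonds stand at 23% of their change in bond order at the transition state. The blind forecast that the transition state would be early holds: the saddle point is early.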